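Bonds to make and break in `COC(C[C@@:8]1([F:1])[N:2]=[N:9]1)OC>>COC(C[C:8][F:1])OC.[N:2]#[N:9]`: C8-N2 breaks and C8-N9 breaks. As drawn, from left to right, this step is a loss of dinitrogen from a diazirine to a carbene. Neither side has a bond between atoms that the other side keeps apart, apart from those two losses: every atom pair bonded on the right is already bonded on the left. The left side is one molecule, and its three-membered ring is made of C8, N2 and N9. C8 is the ring's single carbon, with one single bond to each nitrogen. Outside the ring, C8 carries fluorine F1 and a methylene group, and that methylene leads on to a carbon bearing two methoxy groups. N2-N9 is drawn double on the left and triple on the right. The right side holds two molecules. One is dinitrogen, a pair of atoms, N2 and N9, with nothing else attached to either of them. The other is the carbene, with C8 drawn with two bonds in place of four and two of its valences open. F1 is the one heteroatom on C8 in that carbene. The three-membered ring is gone on the right, and the carbene has no ring of any size. Every atom on both sides is drawn with zero formal charge. Throughout this class one molecule becomes two; the level is B3LYP-D3(BJ)/def2-SVP in the gas phase, for geometries and harmonic frequencies too; each reaction energy is the difference between the separate, relaxed molecules of the two sides: what the product side has, less what the reactant side has; each species counts as an ideal gas at 1 atm, 298.15 K. The correction of this step is -14.5 kcal/mol: its reaction energy is 14.9 kcal/mol in electronic energy and 0.4 kcal/mol in free energy. One molecule ends as two, so vibration has turned into free motion: the entropy term alone comes to -11.5 kcal/mol; the rest of the correction, -3.0 kcal/mol, is zero-point energy and thermal enthalpy. Taking every class together, over 8,144 computed steps in which one molecule becomes two, none larger than 24 non-hydrogen atoms, the correction has a median of -15.1 kcal/mol, and four in five lie between -17.1 kcal/mol and -13.3 kcal/mol; for a similar step of a class not counted here: take 15.1 kcal/mol off its electronic reaction energy; margin 2.0 kcal/mol. The margin is too narrow for some kinds of splitting, though, which take off about 18 kcal/mol. The 107 steps counted for this class have their median correction at -14.3 kcal/mol, and four in five of the corrections lie between -14.8 kcal/mol and -12.9 kcal/mol; the step told here stands inside that range. To estimate the reaction energy in free energy of a further step of this class, take 14.3 kcal/mol off its electronic reaction energy and allow 1.4 kcal/mol, as far as that range reaches from the median; neither margin says how accurate a reaction energy is at this level: each measures the spread of the correction. For this step the count of molecules alone leads to -0.2 kcal/mol, the calculation to 0.4 kcal/mol: a gap of 0.6 kcal/mol, inside the count's margin of 2.0 kcal/mol. With the class's median instead, 14.9 kcal/mol less 14.3 kcal/mol makes 0.6 kcal/mol, 0.2 kcal/mol away from the computed 0.4 kcal/mol, inside the class's margin of 1.4 kcal/mol; here the class's rule comes nearer. On the same geometries the more reliable ωB97M-V/def2-TZVP gives this step an electronic reaction energy of +8.4 kcal/mol. In free energy that makes -6.1 kcal/mol, which is downhill, not uphill.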